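In `CC(=O)OC[C:4]1=[C:7](C#N)[C@@H:9]2O[C@H:5]1[CH:2]=[CH:8]2>>CC(=O)OC[C:4]#[C:7]C#N.o1[cH:9][cH:8][cH:2][cH:5]1`, the bonds to be broken are C9-C7 and C5-C4, and no new bond has to be made between atoms that start apart. The reactant, `CC(=O)OC[C:4]1=[C:7](C#N)[C@H:9]2[CH:8]=[CH:2][C@@H:5]1O2`, is a bicyclic ether. Its six-membered carbocycle runs through C4, C7, C9, C8, C2 and C5 and back to C4, and one oxygen atom bridges C9 and C5. That bridge divides the skeleton into two five-membered rings that share the oxygen, C9 and C5: one ring holds C4 and C7, the other holds C2 and C8. The carbocycle carries two carbon-carbon double bonds, C4-C7 and C8-C2. The products are the open chain `CC(=O)OCC#CC#N` and the five-membered ring `c1ccoc1`. As drawn, from left to right, this step is a retro-Diels-Alder loss of an alkyne from a 7-oxanorbornadiene to a furan.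

The two bonds named at the outset are the links between two parts of the reactant. One part is C4 and C7 with their substituents; the other is the ring made of the oxygen, C9, C8, C2 and C5. The drawn bonds inside each part change as well. C4-C7 rises to a triple bond. C9-C8 and C2-C5 each rise to a double bond, and C8-C2 drops to a single bond. The oxygen keeps its bonds to C9 and C5 and becomes the ring oxygen of the furan, where C9 and C5 are the two carbons next to it and C8 and C2 are the remaining two.

The substituents all sit on one side of this division. C4 bears a methylene group whose oxygen carries an acetyl group, so the ester stands one carbon away from C4. C7 bears the cyano group. Neither C4 nor C7 carries a hydrogen. C9, C8, C2 and C5 each carry one hydrogen and no other substituent, and the furan that leaves is the unsubstituted ring. The two bonds to be broken therefore differ at one end: C9-C7 ends at the carbon with the cyano group, and C5-C4 ends at the carbon with the methylene group. Both groups stay on the chain, where the C4-C7 triple bond stands between the methylene carbon and the cyano carbon.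

Counted from the minimum at the reactant end of the path, the energies are electronic, at B3LYP-D3(BJ)/def2-SVP in the gas phase; how far a bond has come is measured by the share made of its change in Wiberg bond order from end to end of the path. 32.8 kcal/mol up to the saddle point, +11.0 kcal/mol from end to end of the path. The saddle point in numbers: C9-C7 2.42 Å (bond order 0.26) and C5-C4 1.95 Å (bond order 0.49). There the two breaking bonds have come 61% of their way on the mean; in its class, 224 steps computed alike, the median is 60% and eight of ten lie between 59% and 63%: this step lies inside that span. These steps split at their median reaction energy, +11.2 kcal/mol: the less uphill half has its saddle points at a median of 60%, the other half at 61%: within a point of each other: in this class the two halves do not part; this step is of the less uphill half. Its class beside two others computed alike, in the order of their median reaction energies; each gives that median and the median of how far the bonds have come at the saddle points: 63 steps of the kind a 1,3-dipolar cycloaddition of a nitrile imine to a nitrile: -79.2 kcal/mol, 17%; 61 steps of the kind a 1,3-dipolar cycloaddition of a diazo compound to a nitrile: -9.4 kcal/mol, 33%; this step's own class, 224 steps: +11.2 kcal/mol, 60%. Eight of ten or more of the steps of this step's class keep within 3 points of its median; allow for as much on a next step of the class. On the same geometries the more reliable ωB97M-V/def2-TZVP gives this step a barrier of 41.1 kcal/mol and a reaction energy of +16.9 kcal/mol. At ωB97M-V/def2-TZVP the median reaction energy for this step's class would be about +14 kcal/mol in place of +11.2 kcal/mol.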